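Can you take me through these two reactions bond by bond, and tell me what the calculation makes of each?

Gladly. We begin with both as drawn: `[H]/[N:8]=[C:3]1/[C:15](N)=[C:5](O)C[N:13]1C>>C[N:13]1C[C:5]1(O)[C:15](N)=[C:3]=[NH:8]` is the first reaction, and `C[c:6]1[n:11][nH:2][c:1](=O)[nH:12]1>>[H]/[N:2]=[N:11]/[C:6](C)=[N:12]\[CH:1]=O` is the second reaction. Keep both drawings in view and read the named atoms off them, one reaction at a time.

The first reaction starts from `[H]/[N:8]=[C:3]1/[C:15](N)=[C:5](O)C[N:13]1C`. Walk round its ring and you meet five atoms: C3, C15, C5, a methylene carbon and N13. N13 carries a methyl group. C15 carries an amino group and C5 a hydroxyl group, and those two carbons share the double bond of the ring. Outside the ring, C3 carries a double bond to N8, an imine nitrogen with a hydrogen of its own. The remaining hydrogens sit on the methyl group, the methylene carbon, the amino group and the hydroxyl group, and every one of them stays on its atom through the whole reaction.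

Now the changes. N13-C3 breaks, and that opens the ring of five atoms. N13-C5 forms, and the methylene carbon stays bonded to both of these atoms, so a new ring of three atoms appears: N13, the methylene carbon and C5. C5-C15 drops to a single bond, and C3-C15 rises to a double bond. N8 stays on C3, and C3 now stands between two double bonds, one to C15 and one to N8. C5 ends up as a ring carbon bearing the hydroxyl group and C15, and the amino group remains on C15. At the end there is a nitrogen-containing ring of three atoms and a carbon with two double bonds, and neither stood in the reactant. Written out with its labels, the product is `C[N:13]1C[C:5]1(O)[C:15](N)=[C:3]=[NH:8]`.

The level is ωB97M-V/def2-TZVP on geometries from B3LYP-D3(BJ)/def2-SVP in the gas phase throughout; each barrier is counted from the minimum at the reactant end of the path. Temperature 298.15 K; zero-point and thermal terms from a frequency calculation at B3LYP-D3(BJ)/def2-SVP.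

For the first reaction, in kcal/mol: 87.6 in electronic energy, 85.0 with zero-point energy, 84.8 as an enthalpy, 85.7 as a free energy (harmonic, 1 atm), 85.4 as a free energy (low modes after Grimme, 1 M).

Turn now to the second reaction, whose reactant is `C[c:6]1[n:11][nH:2][c:1](=O)[nH:12]1`. Its ring also has five atoms, in this order: C1, N2, N11, C6 and N12. C1 carries a carbonyl oxygen and C6 a methyl group. N2 and N12 each carry a hydrogen, and the one on N12 is called H12 here. The other hydrogens of this molecule sit on the methyl group and stay there.

Here N2-C1 breaks, and the ring opens into a chain. H12 moves to the adjacent carbonyl carbon: N12-H12 breaks and C1-H12 forms. C1 keeps its carbonyl oxygen, so it is now a formyl carbon. C6-N12 rises to a double bond, N11-N2 rises to a double bond, and C6-N11 drops to a single bond. The chain in the product runs from N2, which keeps its hydrogen, through N11 and C6 to N12, and it finishes at the formyl carbon C1. At the end we have an open chain with a nitrogen-nitrogen double bond, a carbon-nitrogen double bond and a formyl group. With its labels, the product reads `[H]/[N:2]=[N:11]/[C:6](C)=[N:12]\[CH:1]=O`.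

From electronic energy to free energy, the second reaction's barrier in kcal/mol reads 86.7 (electronic energy), 82.2 (zero-point energy added), 82.1 (enthalpy), 82.0 (free energy, harmonic, 1 atm), 82.2 (free energy, low modes after Grimme, 1 M).

Moving the standard state from 1 atm to 1 M leaves both free-energy barriers as they are: in each reaction one species goes in and one saddle point comes out. Apart from the standard state, the last step moves the first reaction's barrier by -0.3 and the second's by +0.2 kcal/mol: the low modes' treatment after Grimme.

Now lay the two drawings beside each other. Both reactants are rings of five atoms with nitrogen in them, both carry a methyl group, and in each a bond between a ring nitrogen and a ring carbon breaks. The ends look different: the product of the first reaction has a ring of three atoms, and the product of the second reaction is an open chain. The groups differ too, with an amino group and a hydroxyl group on the one ring and a carbonyl oxygen on the other, and the ring of the second reaction has three nitrogens against one. Look also at the hydrogens: in the first reaction they stay on their atoms, and in the second reaction one of them travels from nitrogen to carbon. Side by side, in the second reaction a hydrogen is among the atoms whose bonds form or break, in the first reaction none is; both start from one molecule and end as one; the two are paired because their electronic barriers lie within 5.0 kcal/mol, their heavy atoms within three, they share no molecule and are not of one class.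

The two barriers, within 1.0 kcal/mol of each other in electronic energy, lie 3.2 kcal/mol apart in free energy (low modes after Grimme, 1 M), the first reaction's the higher. Zero-point energy gives +1.9, the step to enthalpy -0.1, the step to free energy +1.0 and the last step -0.5 kcal/mol to the first reaction's barrier less the second's: in sum +2.3 kcal/mol, from +0.9 kcal/mol in electronic energy to +3.2 kcal/mol in free energy (low modes after Grimme, 1 M); a plus raises the first reaction's barrier against the second's. Of the four steps zero-point energy moves the gap most; in 74 of every 100 pairs of this kind (a hydrogen at the changing bonds in one reaction alone; both from one molecule to one) chosen as this one is, computed alike, in which one step leads at all, the same step leads. Zero-point energy shifts the second reaction's barrier by -4.5 and the first reaction's by -2.6 kcal/mol; the lower of the two steps is the second reaction's.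

In the drawn reactant of the second reaction, N12-H12 breaks at the ring nitrogen that lies between C1 and C6.

As drawn, the first reaction starts with nine bonds to hydrogen, the second with five. Above 2,500 cm-1 the first reaction has nine modes in the reactant and nine at the saddle point, the second five and four; in both the first count equals the number of bonds to hydrogen atoms; the second reaction has one such mode fewer at its saddle point and one bond to hydrogen that breaks, N12-H12; the first reaction has none fewer and none that breaks. The modes above 2,500 cm-1 move the first reaction's barrier by -0.3 and the second's by -5.4 kcal/mol: the second reaction's part is the lower; all other modes together move the first's by -2.3 and the second's by +0.9 kcal/mol. In this pair, as in 79 of 100 of its kind, the lower zero-point step is that of the reaction with a hydrogen among the atoms whose bonds form or break; here every pair of the kind is counted, whichever step leads, and only the two zero-point steps are compared. The modes above 2,500 cm-1 are the stretches of the bonds to hydrogen; in the second reaction the hydrogen whose bond breaks has no such stretch at the saddle point, and that stretch's zero-point energy comes off the barrier; all other modes together close again 3.2 kcal/mol of the gap of 5.1 kcal/mol that the modes above 2,500 cm-1 put between the two zero-point steps.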